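Here is my step: `CC[C:2](/[CH:8]=[CH:3]/CCC[CH:1]=[CH2:7])=[CH2:6]>>CC[C:2]1=[CH:8][C@@H:3]2CCC[C@@H:1]2[CH2:7][CH2:6]1`. Two bonds have to be made: C3-C1 forms and C6-C7 forms. In the same step C2-C6, C3-C8 and C1-C7 each drop to a single bond, and C8-C2 rises to a double bond. As drawn, from left to right, this step is an intramolecular Diels-Alder reaction.

Three methylene groups tie C3 to C1, and an ethyl group stays on C2. The product carries a six-membered ring fused to a five-membered ring. At the saddle point the ring fusion is cis. I take my geometries from B3LYP-D3(BJ)/def2-SVP, in gas phase: the saddle point and the minima on both sides are optimised there, and every other level is a single point on those structures.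

What is open? How high is the barrier? What is the reaction energy? How far do the numbers differ from level to level?

Unless something else is named, barriers are counted from the reactant at its lowest located minimum and given in electronic energy, in the gas phase, at B3LYP-D3(BJ)/def2-SVP. I start with the geometry's own level, where the calculation gives a 22.3 kcal/mol barrier above the reactant at its lowest located minimum, in electronic energy at B3LYP-D3(BJ)/def2-SVP in the gas phase. The step as a whole comes with a reaction energy of -35.9 kcal/mol between the reactant and the product, each at its lowest located minimum, in electronic energy at B3LYP-D3(BJ)/def2-SVP in the gas phase.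

I change the basis set alone and take B3LYP-D3(BJ)/def2-TZVP. Now I write down a 25.2 kcal/mol barrier above the reactant at its lowest located minimum, in electronic energy at B3LYP-D3(BJ)/def2-TZVP//B3LYP-D3(BJ)/def2-SVP in the gas phase. For the whole step I note a reaction energy of -29.7 kcal/mol between the reactant and the product, each at its lowest located minimum, in electronic energy at B3LYP-D3(BJ)/def2-TZVP//B3LYP-D3(BJ)/def2-SVP in the gas phase. Going from B3LYP-D3(BJ)/def2-SVP to B3LYP-D3(BJ)/def2-TZVP//B3LYP-D3(BJ)/def2-SVP, in electronic energy in the gas phase, raises the barrier, counted from the reactant at its lowest located minimum, by 2.9 kcal/mol.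

I turn to B3LYP/6-31G(d). My number for the climb is a 28.7 kcal/mol barrier above the reactant at its lowest located minimum, in electronic energy at B3LYP/6-31G(d)//B3LYP-D3(BJ)/def2-SVP in the gas phase. Beside it stands a reaction energy of -31.9 kcal/mol between the reactant and the product, each at its lowest located minimum, in electronic energy at B3LYP/6-31G(d)//B3LYP-D3(BJ)/def2-SVP in the gas phase. Going from B3LYP-D3(BJ)/def2-SVP to B3LYP/6-31G(d)//B3LYP-D3(BJ)/def2-SVP, in electronic energy in the gas phase, raises the barrier, counted from the reactant at its lowest located minimum, by 6.4 kcal/mol.

Another functional on that same basis set comes next: M06-2X/6-31G(d). The calculation now has a 24.4 kcal/mol barrier above the reactant at its lowest located minimum, in electronic energy at M06-2X/6-31G(d)//B3LYP-D3(BJ)/def2-SVP in the gas phase. The step carries a reaction energy of -41.5 kcal/mol between the reactant and the product, each at its lowest located minimum, in electronic energy at M06-2X/6-31G(d)//B3LYP-D3(BJ)/def2-SVP in the gas phase. Going from B3LYP-D3(BJ)/def2-SVP to M06-2X/6-31G(d)//B3LYP-D3(BJ)/def2-SVP, in electronic energy in the gas phase, raises the barrier, counted from the reactant at its lowest located minimum, by 2.1 kcal/mol.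

Then ωB97X-D/6-311+G(d,p). I record a 27.9 kcal/mol barrier above the reactant at its lowest located minimum, in electronic energy at ωB97X-D/6-311+G(d,p)//B3LYP-D3(BJ)/def2-SVP in the gas phase. With it goes a reaction energy of -39.4 kcal/mol between the reactant and the product, each at its lowest located minimum, in electronic energy at ωB97X-D/6-311+G(d,p)//B3LYP-D3(BJ)/def2-SVP in the gas phase. Going from B3LYP-D3(BJ)/def2-SVP to ωB97X-D/6-311+G(d,p)//B3LYP-D3(BJ)/def2-SVP, in electronic energy in the gas phase, raises the barrier, counted from the reactant at its lowest located minimum, by 5.6 kcal/mol.

My final level is ωB97M-V/def2-TZVP. It yields a 27.8 kcal/mol barrier above the reactant at its lowest located minimum, in electronic energy at ωB97M-V/def2-TZVP//B3LYP-D3(BJ)/def2-SVP in the gas phase. For the whole step I have a reaction energy of -38.6 kcal/mol between the reactant and the product, each at its lowest located minimum, in electronic energy at ωB97M-V/def2-TZVP//B3LYP-D3(BJ)/def2-SVP in the gas phase. Going from B3LYP-D3(BJ)/def2-SVP to ωB97M-V/def2-TZVP//B3LYP-D3(BJ)/def2-SVP, in electronic energy in the gas phase, raises the barrier, counted from the reactant at its lowest located minimum, by 5.5 kcal/mol.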